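Take the phenyl substrate as drawn, `CO[C:5]([O:6][C@H:4](c1ccccc1)[CH:2]=[CH2:3])=[CH2:8]`. C5 carries a methoxy group, a terminal methylene C8 and the oxygen O6. O6 runs on to C4, and C4 carries a phenyl group, a hydrogen and the vinyl carbons C2 and C3. The partner, `CO[C:5]([O:6][C@H:4](C(F)(F)F)[CH:2]=[CH2:3])=[CH2:8]`, is the same molecule with a trifluoromethyl group on C4 in place of the phenyl group. Nothing else in the drawing differs.

The reaction for the phenyl case reads `CO[C:5]([O:6][C@H:4](c1ccccc1)[CH:2]=[CH2:3])=[CH2:8]>>CO[C:5](=[O:6])[CH2:8][CH2:3]/[CH:2]=[CH:4]/c1ccccc1`. C8-C3 forms and O6-C4 breaks, and the reacting atoms make a ring of six atoms. C5-O6 rises to a double bond, and so does C2-C4. C8-C5 and C2-C3 each drop to a single bond. The varied group therefore sits directly on an atom that loses a bond.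

The forecaster reasoned that C4 would be the place where the group mattered most. It reasoned that C4 would take on positive character as its bond to O6 stretched. A phenyl group should spread that charge through its pi system and should also conjugate with the alkene that forms. The forecaster thought a trifluoromethyl group would drain C4 through its bonds and would retard the breaking of O6-C4. The forecaster expected the phenyl member to have the lower barrier and put a figure on the gap between the two.

Here the level is ωB97M-V/def2-TZVP//B3LYP-D3(BJ)/def2-SVP in the gas phase, energies are told in electronic energy and a barrier is measured from the reactant at its lowest located minimum, save where something else is named. The blind forecast that the phenyl member would have the lower barrier holds: the barrier in electronic energy above the reactant at its lowest located minimum at ωB97M-V/def2-TZVP//B3LYP-D3(BJ)/def2-SVP in the gas phase for the trifluoromethyl member, 24.5 kcal/mol, is higher than that for the phenyl member, 22.7 kcal/mol. On the size of the difference, the blind forecast of 4.0 kcal/mol for the gap by which the phenyl member would lie below the other, both barriers taken in electronic energy above the reactant at its lowest located minimum at ωB97M-V/def2-TZVP//B3LYP-D3(BJ)/def2-SVP in the gas phase, came out 2.2 kcal/mol too large. Stated from one member to the other, the barrier in electronic energy above the reactant at its lowest located minimum at ωB97M-V/def2-TZVP//B3LYP-D3(BJ)/def2-SVP in the gas phase of the phenyl member lies 1.8 kcal/mol below that of the trifluoromethyl member.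

What I want to see now is the transition state of each member, bond by bond. The charges are IAO charges and the bond orders are of Wiberg's kind, in the IAO basis, at B3LYP-D3(BJ)/def2-SVP. The group stands on C4. The bond to ask about next is O6-C4. The two members are about the same in the share of its change in bond order that O6-C4 has made and the charge on C3, all at the transition state. Bond against bond inside one molecule, O6-C4 is further along than C8-C3 at the transition state of the phenyl member.

Now the bond that forms, C8-C3, between the methylene end and the vinyl end. The share of its change in bond order that C8-C3 has made at the transition state of the phenyl member, 19%, is smaller than that at the transition state of the trifluoromethyl member, 27%.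

Then the charges on the atoms that part company. The charge on C4 at the transition state of the phenyl member, 0.03 e, is more positive than that at the transition state of the trifluoromethyl member, -0.03 e. Across the breaking bond at O6, the charge on O6 at the transition state of the phenyl member, -0.45 e, is more negative than that at the transition state of the trifluoromethyl member, -0.42 e. The methylene carbon C8 shows a charge of -0.37 e on C8 at the transition state of the phenyl member, alongside a charge of -0.35 e on C8 at the transition state of the trifluoromethyl member. Placing each transition state along its path, the transition state is early in both members.

The products are `CO[C:5](=[O:6])[CH2:8][CH2:3]/[CH:2]=[CH:4]/c1ccccc1` and `CO[C:5](=[O:6])[CH2:8][CH2:3]/[CH:2]=[CH:4]/C(F)(F)F`, each an open-chain ester with its alkene now between C2 and C4. Where the step ends, the reaction energy in electronic energy between the reactant and the product, each at its lowest located minimum at ωB97M-V/def2-TZVP//B3LYP-D3(BJ)/def2-SVP in the gas phase for the trifluoromethyl member, -38.7 kcal/mol, and that for the phenyl member, -37.7 kcal/mol, are about the same.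

One more reading of the two barriers remains: the barrier in electronic energy above the reactant at its lowest located minimum at B3LYP-D3(BJ)/def2-SVP in the gas phase for the phenyl member, 17.4 kcal/mol, is lower than that for the trifluoromethyl member, 19.4 kcal/mol.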